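`O[O-:4].O=[N+]([O-])c1cc[c:8]([Cl:5])cc1`

Two bonds change in this step: O4-C8 forms and C8-Cl5 breaks. The reactants are the hydroperoxide anion `O[O-:4]`, whose formal negative charge stands on O4, and the chloronitrobenzene `O=[N+]([O-])c1cc[c:8]([Cl:5])cc1`, in which C8 is the ring carbon that carries Cl5 and the nitro group stands at the ring position opposite to C8. The products are the aryl hydroperoxide `O=[N+]([O-])c1cc[c:8]([O:4]O)cc1` and free chloride `[Cl-:5]`, so the negative charge that begins on oxygen ends on chlorine. Two molecules enter and one saddle point lies between them and the products. How high does that saddle point lie above the two reactants, and how does the answer depend on the kind of energy in which it is quoted? A convention is needed at this point: the level is ωB97M-V/def2-TZVP//B3LYP-D3(BJ)/ma-def2-SVP (no p functions on hydrogen) in a conductor-like polarizable continuum model of dimethyl sulfoxide and the energies are given in electronic energy, unless something else is named; a barrier is counted from the separated molecules; the geometries were optimised in that medium too.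

Within that convention the calculation gives a barrier of 3.5 kcal/mol in electronic energy above the separated molecules at ωB97M-V/def2-TZVP//B3LYP-D3(BJ)/ma-def2-SVP (no p functions on hydrogen) in a conductor-like polarizable continuum model of dimethyl sulfoxide. This is the bare height of the saddle point on the energy surface, with the nuclei at rest. What happens when the vibrations of the nuclei are let in? With the vibrational ground state counted on both sides, going from electronic energy to electronic energy with zero-point energy at B3LYP-D3(BJ)/ma-def2-SVP (no p functions on hydrogen) in a conductor-like polarizable continuum model of dimethyl sulfoxide moves the barrier, counted from the separated molecules, by 0.5 kcal/mol, which counts as about the same. The thermal terms come next, and going from electronic energy to enthalpy at B3LYP-D3(BJ)/ma-def2-SVP (no p functions on hydrogen) in a conductor-like polarizable continuum model of dimethyl sulfoxide moves the barrier, counted from the separated molecules, by 0.2 kcal/mol, which counts as about the same, which leaves a barrier of 3.7 kcal/mol in enthalpy above the separated molecules at ωB97M-V/def2-TZVP//B3LYP-D3(BJ)/ma-def2-SVP (no p functions on hydrogen) in a conductor-like polarizable continuum model of dimethyl sulfoxide.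

What does the next step of the ladder do to the number? Here going from electronic energy to free energy (harmonic, 1 atm) at B3LYP-D3(BJ)/ma-def2-SVP (no p functions on hydrogen) in a conductor-like polarizable continuum model of dimethyl sulfoxide raises the barrier, counted from the separated molecules, by 10.8 kcal/mol, and the computed result is a barrier of 14.3 kcal/mol in free energy (harmonic, 1 atm) above the separated molecules at ωB97M-V/def2-TZVP//B3LYP-D3(BJ)/ma-def2-SVP (no p functions on hydrogen) in a conductor-like polarizable continuum model of dimethyl sulfoxide. The free energy of activation is the difference in free energy between the transition state and the reactants, and it is the quantity that enters the exponent of the rate expression of transition-state theory.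

Two choices remain inside the free energy itself. One is the standard state to which the two separated reactants are referred. With the other standard state the same saddle point shows a barrier of 12.4 kcal/mol in free energy (harmonic, 1 M) above the separated molecules at ωB97M-V/def2-TZVP//B3LYP-D3(BJ)/ma-def2-SVP (no p functions on hydrogen) in a conductor-like polarizable continuum model of dimethyl sulfoxide. The other choice is the treatment of the low vibrational modes. Combined with that same standard state, it yields a barrier of 12.8 kcal/mol in free energy (low modes after Grimme, 1 M) above the separated molecules at ωB97M-V/def2-TZVP//B3LYP-D3(BJ)/ma-def2-SVP (no p functions on hydrogen) in a conductor-like polarizable continuum model of dimethyl sulfoxide. At the standard state of the gas, the treatment of the low modes leads to a barrier of 14.7 kcal/mol in free energy (low modes after Grimme, 1 atm) above the separated molecules at ωB97M-V/def2-TZVP//B3LYP-D3(BJ)/ma-def2-SVP (no p functions on hydrogen) in a conductor-like polarizable continuum model of dimethyl sulfoxide.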